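`CC[N+:5](=[CH2:8])[O-:7].C[C:3]#[C:2]Br`

Two bonds have to be made: C8-C2 forms and O7-C3 forms. Nothing breaks outright. I check the drawings. The first partner is `CC[N+:5](=[CH2:8])[O-:7]`. C8 is a methylene end, drawn with a double bond to N5. N5 bears the formal positive charge and an ethyl group. O7 bears the formal negative charge. The second partner is `C[C:3]#[C:2]Br`. C2 bears the bromine, C3 bears the methyl group, and a triple bond joins them.

Now the product, `CC[N:5]1[CH2:8][C:2](Br)=[C:3](C)[O:7]1`. C8-N5 drops to a single bond. C2-C3 drops to a double bond. The formal charges on N5 and O7 are gone. The bromine still stands on C2, next to C8. The methyl group still stands on C3, next to O7. The drawn product is a ring of five atoms.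

At the saddle point the reacting atoms C8, N5, O7, C3 and C2 form a ring of five atoms. I commit to that picture and move on to energies.

How high is the climb? What does the reaction energy come to? How does each answer depend on the level chosen? I fix the convention before any number: the level is B3LYP-D3(BJ)/def2-SVP in the gas phase and the energies are given in electronic energy, unless something else is named; a barrier is counted from the separated molecules.

I start with the level that gave the structures. For the climb, the calculation finds a barrier in electronic energy above the separated molecules at B3LYP-D3(BJ)/def2-SVP in the gas phase that comes to 7.2 kcal/mol. Across the whole step it yields a reaction energy of -55.0 kcal/mol in electronic energy between the separate, relaxed molecules of the two sides at B3LYP-D3(BJ)/def2-SVP in the gas phase.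

Next level, single points only. I get a barrier in electronic energy above the separated molecules at PBE0-D3(BJ)/def2-SVP//B3LYP-D3(BJ)/def2-SVP in the gas phase that comes to 6.6 kcal/mol. Set against the starting level, in electronic energy in the gas phase, the change from B3LYP-D3(BJ)/def2-SVP to PBE0-D3(BJ)/def2-SVP//B3LYP-D3(BJ)/def2-SVP moves the barrier, counted from the separated molecules, by 0.6 kcal/mol, which counts as about the same. The two sides are separated by a reaction energy of -61.9 kcal/mol in electronic energy between the separate, relaxed molecules of the two sides at PBE0-D3(BJ)/def2-SVP//B3LYP-D3(BJ)/def2-SVP in the gas phase.

Now the remaining level, again as single points. Here the computed result is a barrier in electronic energy above the separated molecules at ωB97M-V/def2-TZVP//B3LYP-D3(BJ)/def2-SVP in the gas phase that comes to 12.3 kcal/mol. For the two sides there is a reaction energy of -56.5 kcal/mol in electronic energy between the separate, relaxed molecules of the two sides at ωB97M-V/def2-TZVP//B3LYP-D3(BJ)/def2-SVP in the gas phase. As for the shift, in electronic energy in the gas phase, the change from B3LYP-D3(BJ)/def2-SVP to ωB97M-V/def2-TZVP//B3LYP-D3(BJ)/def2-SVP raises the barrier, counted from the separated molecules, by 5.0 kcal/mol.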